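At the reactant end of the path, before any bond has started to change, the step is drawn as `COC[C@H](C)[CH:6]=[O+:1][BH3-:4]>>COC[C@H](C)[CH2:6][O:1][BH2:4]`. As drawn, from left to right, this step is a hydride shift from boron to carbon in the Lewis adduct of a borane and a carbonyl compound.

In the reactant, O1 stands between the two partners of the adduct. It is joined to C6 by a double bond and to B4 by a single bond, and it carries a formal positive charge. B4 carries a formal negative charge and holds three hydrogens, of which H4 is the one that moves; the other two stay on boron on both sides of the arrow. C6 is the aldehyde carbon: besides its double bond to O1 it bears a hydrogen of its own and a single bond to a neighbouring carbon. That neighbour is a stereocentre, and it bears a hydrogen, a methyl group and a methoxymethyl group, whose ether oxygen lies three bonds from C6. O1 and B4 carry no carbon substituent beyond the bond from O1 to C6.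

Reading across the arrow, one bond forms and one breaks. H4-C6 forms and B4-H4 breaks, so H4 passes from B4 to C6, two atoms with O1 between them. C6-O1 drops to a single bond. B4-O1 is drawn as a single bond on both sides. The product is drawn with no formal charges. In it, C6 is a methylene carbon whose four neighbours are H4, its original hydrogen, O1 and the stereocentre. O1 is joined to C6 and to B4 by single bonds, and B4 has three neighbours in place of four: O1 and its two remaining hydrogens. The stereocentre and the methoxymethyl group keep all their drawn bonds in the step.

The drawing fixes which atoms change partners, and it is silent on how far each bond has come at any point between the two ends. The path in question was followed from its saddle point down to both of these structures, and the question for this case is where on that path the saddle point stands for H4-C6 and B4-H4.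

How far a bond has come means the share that it has made of its change in Wiberg bond order between the path's two ends; energies are electronic, at B3LYP-D3(BJ)/def2-SVP, in the gas phase, counted from the minimum at the reactant end of the path. The step has a barrier of 14.8 kcal/mol and a reaction energy of -37.7 kcal/mol. At the saddle point H4-C6 measures 2.12 Å (bond order 0.05) and B4-H4 measures 1.24 Å (bond order 0.89). There the two forming and breaking bonds have come 6% of their way on the mean; in its class, 238 steps computed alike, the median is 9% and eight of ten lie between 5% and 13%: this step lies at the lower edge of that span, within a point of its end. Of these steps the half with a reaction energy of -37.7 kcal/mol or under has its saddle points at a median of 11%, the other half at 8%: 3 points apart, the more downhill half the further along, but step by step the tie is weak (a correlation of -0.25 between reaction energy and progress; short of -0.50): in this class the two halves do not part clearly; this step is of the more downhill half. The 167 classes computed alike, cut in three by their median reaction energies: in the most downhill third (-107.9 kcal/mol to -35.0 kcal/mol) the classes' saddle points lie at a median of 26%, in the middle third at 39%, in the third at the uphill end (-7.8 kcal/mol to +38.4 kcal/mol) at 51%; this step's class, at -37.7 kcal/mol, is of the first third; for related steps textbooks know this direction, the more downhill the earlier the saddle point, as the Hammond postulate; inside this step's own class, as said, the halves do not show it. In this step's class the bonds have come within 4 points of the class's median in eight of ten or more of the steps: so much to allow for on a next step of the class.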